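`COC(=O)[N-:8][N+:4](C)=[CH2:1].CO/[CH:5]=[CH:3]/C`

Consider first what sits on the reacting atoms. One reactant is a chain of three atoms, C1, N4 and N8. C1 is a methylene end and carries two hydrogens. N4, the middle atom, bears a methyl group and a formal positive charge, and it is doubly bonded to C1. N8 bears a formal negative charge and a methoxycarbonyl group, whose carbonyl carbon is joined directly to it. The other reactant is an alkene whose two carbons, C3 and C5, are joined by a double bond. C5 carries a methoxy group, attached through its oxygen, and one hydrogen; C3 carries a methyl group and one hydrogen.

The step as drawn is `COC(=O)[N-:8][N+:4](C)=[CH2:1].CO/[CH:5]=[CH:3]/C>>COC(=O)[N:8]1[N:4](C)[CH2:1][C@@H:3](C)[C@@H:5]1OC`. As drawn, from left to right, this step is a 1,3-dipolar cycloaddition of an azomethine imine to an alkene.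

Comparing the two sides of the drawing, C1-C3 forms and N8-C5 forms. C1-N4 drops to a single bond, and C3-C5 drops to a single bond. N4 and N8 stay joined and keep their methyl and methoxycarbonyl groups. The drawn product holds a five-membered ring. Going round it, one meets N8, N4, C1, C3 and C5, and C5 is bonded back to N8. The methoxy group therefore stands on the ring carbon bonded to N8, and the methyl group on the ring carbon bonded to the former methylene end. C3 and C5 are stereocentres in the product as drawn.

The drawing leaves open how high the barrier stands, where the transition state lies and in what sequence the two new bonds change. What follows is electronic energy at B3LYP-D3(BJ)/def2-SVP in the gas phase, with each barrier counted from the complex of the two partners, wherever nothing else is named. The bond orders are of Wiberg's kind, in the IAO basis.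

How high is the barrier? The calculation finds a 4.1 kcal/mol barrier above the complex of the two partners, in electronic energy at B3LYP-D3(BJ)/def2-SVP in the gas phase. Beside it stands a 7.7 kcal/mol barrier above the complex of the two partners, in electronic energy at ωB97M-V/def2-TZVP//B3LYP-D3(BJ)/def2-SVP in the gas phase.

Where does the transition state lie? The transition state lies at 25% of the stretch of the path in which the bonds change. The atoms to look at there are C1, C3, N8 and C5: once 25% of the stretch of the path in which the bonds change lies behind, the electronic energy at B3LYP-D3(BJ)/def2-SVP in the gas phase has come to 4.1 kcal/mol above the complex of the two partners; C1-C3 measures 2.19 Å (bond order 0.35), N8-C5 measures 2.47 Å (0.17).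

Which of C1-C3 and N8-C5 has come further at the transition state? At the transition state, C1-C3 is further along than N8-C5. Judged over C1-C3 and N8-C5, is the transition state early or late? Early or late is judged here by the bond orders: on average the two forming bonds have come 24% of their way at the transition state (early under 40%, late over 60%), which makes it early; the place on the way, in per cent of the stretch, is a second measure.

Do C1-C3 and N8-C5 change together or one after the other? Along the path N8-C5 lags behind C1-C3. Bond by bond, C1-C3 reaches half of its change at 34% of the stretch of the path in which the bonds change, and N8-C5 reaches half of its change at 62% of that stretch. Along the path the bonds change in one stage.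

Again the bonds to read are C1-C3 and N8-C5: once 98% of the stretch of the path in which the bonds change lies behind, the electronic energy at B3LYP-D3(BJ)/def2-SVP in the gas phase has come to 31.7 kcal/mol below the complex of the two partners; C1-C3 measures 1.54 Å (bond order 0.97), N8-C5 measures 1.61 Å (0.86).

The point at 98% of that stretch is not the path's end: its energy stands 11.8 kcal/mol above the minimum at the product end of the path. The step has a reaction energy of -43.5 kcal/mol between the minima at the two ends of the path, in electronic energy at B3LYP-D3(BJ)/def2-SVP in the gas phase.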